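The first thought on seeing `c1c2ccc(cc2ccc1)CSc1c2CC[C@@H]([N:1](CC#C)CCC[CH2:5][Br:2])c2ccc1>>c12cccc(c1CC[C@H]2[N+:1]1(CC#C)CCC[CH2:5]1)SCc1ccc2ccccc2c1.[Br-:2]` would be that a neutral molecule must give a separated cation and anion. The change drawn is a displacement of bromide by an amine of the same chain, which closes a ring. In the reactant N1 is a tertiary amine nitrogen, and one of its three substituents is a four-carbon chain with Br2 on its terminal carbon C5. Two bonds change: N1-C5 forms and C5-Br2 breaks. In the product N1 bears a formal positive charge.

The forecaster reasoned that only the mutual attraction of the ions and the polarisable framework would stabilise the developing charge. It reasoned that such a charge-creating displacement would be intrinsically costly. Several features were expected to lower the barrier relative to an intermolecular case. The tether should hold the nitrogen close to C5, and the forecaster thought the ring easy to close. Bromide should be a good leaving group, and a tertiary amine should be a reasonably strong nucleophile. The large aromatic groups and the sulfur atom were thought to offer polarisability that would help the ionic transition state. The forecaster judged that the propargyl group would slightly weaken the nitrogen as a nucleophile. From this balance the forecaster inferred one figure for the barrier. The transition state should be late, with substantial charge transferred to the leaving bromine. The forecaster pictured C5-Br2 stretched well beyond its normal length, and it pictured N1-C5 as fairly advanced but clearly longer than a finished bond.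

Behind structures and energies stands OrbMol v2, which is a neural network potential. Gas-phase electronic energy is meant, measured from the path's first minimum, save where noted. The computation shows a 27.5 kcal/mol barrier for this ring closure. The blind guess of 25.0 kcal/mol for the barrier proved 2.5 kcal/mol too low. The same step has a reaction energy of 2.8 kcal/mol, from start to end of the path, the products staying together as an ion pair. The path was traced from one starting conformer.

Next come the two changing bonds. The bond orders are of Wiberg's kind, taken from GFN2-xTB. The optimised transition state has N1-C5 with a bond order of 0.35 in the transition state and C5-Br2 with a bond order of 0.54. By these bond orders, the transition state lies earlier than the late one that was forecast. The reactant shows C5-Br2 of length 1.95 Å at the path's start, and the saddle point shows C5-Br2 measuring 2.50 Å in the transition structure. The guess of 2.60 Å for C5-Br2 proved 0.10 Å too long. The product contains N1-C5 measuring 1.52 Å at the end of the path. The saddle point has an N1-C5 length of 2.00 Å at the saddle. The forecast of 2.05 Å for N1-C5 proved 0.05 Å too long. The potential approximates ωB97M-V with def2-TZVPD. The uphill reaction energy belongs to the gas phase. A polar solvent stabilises the ammonium and bromide ions, and there such a ring closure runs downhill.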